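`CC(=O)[C@@H:6]1[O:2][CH:9]=[C:8]1C>>CC(=O)/[CH:6]=[C:8](\C)[CH:9]=[O:2]`

`CC(C)(C)O[C@@H:6]1[C:8](C)=[CH:9][O:2]1>>CC(C)(C)O/[CH:6]=[C:8](\C)[CH:9]=[O:2]`

The pair shown is made of two reactions of a single class: from left to right as drawn, a four-electron ring opening of a 2H-oxete each time.

Both reactions share one skeleton and one change. Each left-hand side is a four-membered ring of one oxygen and three carbons, and each right-hand side is an open chain. In both, O2 is joined to C6 and C9 on the left, C9 is doubly bonded to C8, and C8 carries a methyl group, which it keeps on the right. The right-hand side has no O2-C6 bond: that bond is lost, and the ring is gone with it. O2-C9 rises to a double bond, so that C9 and O2 form an aldehyde group. C9-C8 drops to a single bond. C8-C6 rises to a double bond. The one group that is changed stands on C6: in the acetyl member it is an acetyl group, joined to C6 through its carbonyl carbon, and in the tert-butoxy member a tert-butoxy group, joined to C6 through its oxygen. C6 is itself an atom whose bonds change. On the left-hand side the group sits on the ring carbon that holds O2; on the right-hand side it sits on a carbon of the C8-C6 double bond, and its neighbour C8 carries the aldehyde group.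

For both members the reaction energy is taken between the reactant and the product, each at its lowest located minimum, right-hand side less left-hand side; which member has the lower, that is the more negative, reaction energy is said only for differences above 1.0 kcal/mol; neither the kind of energy nor the medium changes: each number is an electronic reaction energy in the gas phase; at neither level is a structure relaxed again: reactants and products stand as optimised at B3LYP-D3(BJ)/def2-SVP.

At B3LYP/def2-SVP the reaction energy of the acetyl member is -29.5 kcal/mol and that of the tert-butoxy member -31.3 kcal/mol; the difference comes to 1.8 kcal/mol, and the lower value belongs to the tert-butoxy member.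

The acetyl member's reaction energy at B3LYP-D3(BJ)/def2-SVP amounts to -29.7 kcal/mol, the tert-butoxy member's to -31.7 kcal/mol: the tert-butoxy member is lower in reaction energy by 2.0 kcal/mol.

The difference, the tert-butoxy member's reaction energy less the acetyl member's, is itself a reaction energy: that of a formal exchange, the tert-butoxy member's reaction run forwards and the acetyl member's run backwards.

Putting B3LYP-D3(BJ)/def2-SVP in place of B3LYP/def2-SVP shifts the acetyl member's reaction energy by -0.2 kcal/mol and the tert-butoxy member's by -0.4 kcal/mol: the difference goes from -1.8 kcal/mol to -2.0 kcal/mol, a change of 0.2 kcal/mol.

For this class the count runs over 368 pairs, which draw on 264 reactions: by size, reaction energies shift by 0.6 kcal/mol in the median and differences change by 0.3 kcal/mol; eight in ten differences change by no more than 0.6 kcal/mol; ranking is possible at B3LYP/def2-SVP for 310 pairs: at B3LYP-D3(BJ)/def2-SVP the ranking comes out the same in 297, opposite in none, too close to call in 13; that count includes this pair.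

If the pair is a new one of this class, estimate the difference at B3LYP-D3(BJ)/def2-SVP by the one at B3LYP/def2-SVP; eight times out of ten the two lie within 0.6 kcal/mol; of the 310 ranked pairs the ranking survives in 297; for a single reaction energy the median shift is 0.6 kcal/mol, two times the difference's 0.3 kcal/mol or more; the counts compare one setting with the other and give no verdict on either level.

This pair's own difference changes by 0.2 kcal/mol between the two settings, within the rule's 0.6 kcal/mol; at B3LYP/def2-SVP as at B3LYP-D3(BJ)/def2-SVP, the lower reaction energy belongs to the tert-butoxy member.

How often such an estimate holds was counted on some computed cases of the class; for further cases it may hold less often.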